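The bonds to be made and broken can all be read off the labelled reaction: `C[C:5]1=[C:2](C)[C@@H:6]2CC[C@H:4]1[C:3]2=[O:1]>>C[C:5]1=[CH:4]CC[CH:6]=[C:2]1C.[C-:3]#[O+:1]`. C6-C3 and C4-C3 break, and those are the two bonds that have to go. No bond forms between atoms that were apart; everything else that changes is a change of order between atoms already joined.

Start with the bridged ketone on the left, `C[C:2]1=[C:5](C)[C@H:4]2CC[C@@H:6]1[C:3]2=[O:1]`. C3 is the carbonyl carbon, with O1 on it, and it makes up a bridge of a single atom between the bridgehead carbons C6 and C4. A second bridge between those two carbons is a pair of methylene groups. The third bridge is the C2-C5 double bond, with one methyl group on each of its carbons, and C2 is tied to C6 while C5 is tied to C4. Take away C3 and the remaining ring atoms make a six-membered ring: C2, C5, C4, the two methylene carbons and C6.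

That ring is what the right side shows, the cyclic diene `C[C:5]1=[CH:4]CC[CH:6]=[C:2]1C`, and the other product is carbon monoxide, `[C-:3]#[O+:1]`. Now go round the ring as drawn. C6-C2 rises to a double bond. C5-C4 rises to a double bond. C2-C5 drops to a single bond, so the methyl-bearing carbons now stand between two double bonds. C3-O1 rises to a triple bond, as carbon monoxide is drawn. The ring has one double bond on the left and two on the right, and both carbon-carbon cuts at C3 belong to the same step. For anyone planning this step, the question is how high the barrier stands.

Each number in a solvent rests on single points at the gas-phase geometries, in electronic energy at B3LYP-D3(BJ)/def2-SVP, and is set against the gas phase; the barrier is counted from the minimum at the reactant end of the path; up to 0.5 kcal/mol counts as about the same.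

In the calculation, the loss of carbon monoxide has a barrier of 36.3 kcal/mol in the gas phase.

In acetonitrile the conductor-like model raises the barrier by 2.0 kcal/mol and SMD raises it by 2.8 kcal/mol.

In toluene the conductor-like model raises the barrier by 1.1 kcal/mol and SMD raises it by 2.0 kcal/mol.

In the conductor-like model the barrier comes out 0.9 kcal/mol higher in acetonitrile than in toluene.

The charges are IAO charges.

The labelled atoms are the carbonyl pair C3 and O1, the bridgehead carbons C6 and C4, and the methyl-bearing carbons C2 and C5; at them C6-C3 and C4-C3 break, while C6-C2, C5-C4, C3-O1 and C2-C5 change their bond order.

The labelled atoms bear 0.43 e less charge, whatever its sign, at the transition state than at the reactant end of the path.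

Of every 100 steps computed alike whose labelled atoms bear over 0.10 e less charge, signs aside, at the transition state, acetonitrile in the conductor-like model lowers the barrier in 31, leaves it about the same in 36 and raises it in 33: this step is one of the 33 with the higher barrier; in SMD acetonitrile raises this step's barrier.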